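The bonds at stake in `C[c:2]1[n:3][n:9](-c2ccc(C#N)cc2)[c:1](=O)[o:5]1>>C[C:2]#[N+:3][N-:9]c1ccc(C#N)cc1.O=[C:1]=[O:5]` are C2-O5 and N9-C1, and both break. As drawn, from left to right, this step is a loss of carbon dioxide from a 1,3,4-oxadiazol-2(3H)-one to a nitrile imine.

Read off the drawing, the reactant is a five-membered ring of C1, N9, N3, C2 and O5. C2 carries a methyl group, N9 an aryl ring with a cyano group, and C1 an exocyclic oxygen. Once both bonds are gone, C1 leaves with O5 and that exocyclic oxygen as carbon dioxide, while the open chain keeps C2, N3 and N9. That chain is drawn with a triple bond between C2 and N3, a positive charge on N3 and a negative charge on N9.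

How high is the saddle point between these two ends, and is that height one number or several? Any answer needs a convention: energies are given in electronic energy at ωB97M-V/def2-TZVP//B3LYP-D3(BJ)/def2-SVP in the gas phase, unless something else is named, and a barrier is counted from the reactant at its lowest located minimum. On that footing the calculation finds a barrier in electronic energy above the reactant at its lowest located minimum at ωB97M-V/def2-TZVP//B3LYP-D3(BJ)/def2-SVP in the gas phase that comes to 58.9 kcal/mol.

What happens to this height once vibrations enter? Zero-point energy is the vibrational energy that a molecule keeps even in its lowest vibrational state. For this step, that kind of energy gives a barrier in electronic energy with zero-point energy above the reactant at its lowest located minimum at ωB97M-V/def2-TZVP//B3LYP-D3(BJ)/def2-SVP in the gas phase that comes to 55.3 kcal/mol.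

Does heat content change the figure again? Next in line is enthalpy, where the calculation places a barrier in enthalpy above the reactant at its lowest located minimum at ωB97M-V/def2-TZVP//B3LYP-D3(BJ)/def2-SVP in the gas phase that comes to 56.2 kcal/mol.

And the free energy? Its harmonic form comes next, and the step has a barrier in free energy (harmonic, 1 atm) above the reactant at its lowest located minimum at ωB97M-V/def2-TZVP//B3LYP-D3(BJ)/def2-SVP in the gas phase that comes to 53.4 kcal/mol.

What do the low modes do? Their treatment after Grimme is a separate choice. With it, the step shows a barrier in free energy (low modes after Grimme, 1 atm) above the reactant at its lowest located minimum at ωB97M-V/def2-TZVP//B3LYP-D3(BJ)/def2-SVP in the gas phase that comes to 54.0 kcal/mol.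

Which standard state is meant? Changing it in the harmonic treatment brings a barrier in free energy (harmonic, 1 M) above the reactant at its lowest located minimum at ωB97M-V/def2-TZVP//B3LYP-D3(BJ)/def2-SVP in the gas phase that comes to 53.4 kcal/mol. In the low-mode treatment, the same change brings a barrier in free energy (low modes after Grimme, 1 M) above the reactant at its lowest located minimum at ωB97M-V/def2-TZVP//B3LYP-D3(BJ)/def2-SVP in the gas phase that comes to 54.0 kcal/mol.

Where does the step lead? The step ends with a reaction energy of 41.8 kcal/mol in electronic energy between the minima at the two ends of the path at ωB97M-V/def2-TZVP//B3LYP-D3(BJ)/def2-SVP in the gas phase. The calculation also shows a reaction energy of 36.4 kcal/mol in electronic energy between the minima at the two ends of the path at B3LYP-D3(BJ)/def2-SVP in the gas phase.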